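Notes to self, straight from the drawing. In the alcohol `c1coc([CH2:4][OH:9])n1`, C4 bears the hydroxyl oxygen O9, with H9 on it, plus H4 and one further hydrogen, and C4 is attached to the ring carbon lying between the oxygen and the nitrogen of a five-membered oxazole ring. In the imine `C1CC1[N:6]=[CH2:5]`, N6 bears a cyclopropyl group and is double-bonded to C5, a methylene end. The carbon of that three-membered ring bonded to N6 carries one hydrogen and the other two ring carbons. The right side holds the aldehyde `c1coc([CH:4]=[O:9])n1` and the amine `C1CC1[NH:6][CH3:5]`. As drawn, from left to right, this step is an uncatalysed transfer of two hydrogens from an alcohol to an imine.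

In the aldehyde, C4 has one hydrogen left, along with the oxazole ring and O9. In the amine, N6 bears the former H9, the cyclopropyl group and C5, and C5 is now a methyl carbon with the former H4 as one of its three hydrogens. New on the product side: H4-C5 and H9-N6. Gone: H4-C4 and O9-H9. H4 passes from C4 to C5, and H9 passes from O9 to N6. C4-O9 rises to a double bond and C5-N6 drops to a single bond. O9 ends with C4 as its only neighbour, and N6 has three neighbours where it had two.

A reaction energy is the difference between the separate, relaxed molecules of the two sides; the energies are electronic, in the gas phase; the two levels differ in how the energy is computed, not in the structures: the geometries are those of B3LYP-D3(BJ)/def2-SVP. For this step the calculation gives a reaction energy of -2.7 kcal/mol at M06-2X/def2-TZVP and of -4.0 kcal/mol at ωB97M-V/def2-TZVP: a shift of -1.3 kcal/mol. For this class (168 counted steps), shifts run from -1.6 kcal/mol to -0.9 kcal/mol in eight cases of ten, with a median of -1.2 kcal/mol; this step is among those counted and lies inside that span. As to a further step of the class, take 1.2 kcal/mol off the value at M06-2X/def2-TZVP, and the result estimates that step's reaction energy at ωB97M-V/def2-TZVP, with a margin of 0.4 kcal/mol, as far as that span reaches from the median; such a margin covers the move from one level to the other and says nothing of the error left at the second. On this step: -2.7 kcal/mol less 1.2 kcal/mol gives -3.9 kcal/mol; at ωB97M-V/def2-TZVP the calculation gives -4.0 kcal/mol, a gap of 0.1 kcal/mol, inside the margin.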